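Which bonds have to be made and broken in `CCC[CH2:9][CH2:3][S@+:7](C)[CH2-:1]>>C[S:7][CH3:1].CCC[CH:9]=[CH2:3]`, and what stands on each side?

The step drawn here, read from left to right, is an alpha',beta elimination of a free sulfonium ylide over five centres, the ylide carbon taking the beta hydrogen, giving an alkene and a sulfide.

The bond to be made is H9-C1; the bonds to be broken are H9-C9 and C3-S7. On the left stands one molecule, the ylide `[CH2-:1][S@@+:7](C)[CH2:3][CH2:9]CCC`. Its sulfur S7 carries the formal positive charge and is bonded to three carbons: the methylene carbon C1, which carries the formal negative charge, an unlabelled methyl group, and C3, the head of a straight five-carbon chain. C9, the neighbour of C3 in that chain, bears H9 and a propyl group. On the right stand two neutral molecules. The sulfide `C[S:7][CH3:1]` has S7 between the unlabelled methyl group and C1, which is now a methyl group holding the former H9. The alkene `[CH2:3]=[CH:9]CCC` has C3 as its terminal methylene end, and C9-C3 rises to a double bond.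

A reaction energy is the difference between the separate, relaxed molecules of the two sides; the geometries come from B3LYP-D3(BJ)/def2-SVP and stay the same at both levels; all energies are electronic energies in the gas phase.

The reaction energy of this step is -36.6 kcal/mol at B3LYP/def2-SVP, -30.8 kcal/mol at B3LYP-D3(BJ)/def2-SVP; that is a shift of +5.8 kcal/mol.

For this class (50 counted steps), the median shift is +7.3 kcal/mol and eight of ten fall between +5.0 kcal/mol and +9.6 kcal/mol; this step, one of those counted, lies inside that span.

On a further step of the class, add 7.3 kcal/mol to its reaction energy at B3LYP/def2-SVP to estimate the one at B3LYP-D3(BJ)/def2-SVP; the margin is 2.3 kcal/mol, that span's farthest reach from its median; the margin is on the shift between the two levels alone, not on how accurate either level is.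

This step by the rule: -36.6 kcal/mol plus 7.3 kcal/mol comes to -29.3 kcal/mol; the calculation at B3LYP-D3(BJ)/def2-SVP has -30.8 kcal/mol; the difference, 1.5 kcal/mol, is inside the margin.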